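`C[C:6]#[N+:1][N-:7][C:5](c1ccc(Br)cc1)=[CH2:4]`

The bonds to be made and broken, with C6-C4 as the new one, are named by the atom labels in `C[C:6]#[N+:1][N-:7][C:5](c1ccc(Br)cc1)=[CH2:4]>>C[C:6]1=[N:1][N:7]=[C:5](c2ccc(Br)cc2)[CH2:4]1`. As drawn, from left to right, this step is a 1,5-electrocyclisation of an N-vinyl nitrile imine.

What is the reactant? It is an open chain of five reacting atoms, running from C6 through N1, N7 and C5 to C4. C6 is triply bonded to N1, N1 is singly bonded to N7, N7 is singly bonded to C5, and C5 is doubly bonded to C4. N1 carries the formal positive charge and N7 the formal negative charge.

What sits at the reacting atoms? C6 bears a methyl group and no hydrogen. C5 bears a phenyl ring with a bromine atom at the para position. C4 is a terminal methylene end with two hydrogens. N1 and N7 bear nothing beyond their neighbours in the chain.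

Which atoms have to meet? The two ends of the chain, C6 and C4, are the atoms that become bonded.

Which bonds change as drawn? C6-C4 forms, and no bond breaks outright. C6-N1 drops from a triple to a double bond. C5-C4 drops to a single bond. N7-C5 rises to a double bond.

What is new in the product? It holds a five-membered ring and carries no formal charges. C4 is now a ring methylene with its two hydrogens, bonded to both C5 and C6. C6 keeps its methyl group and C5 keeps its bromophenyl ring.

On geometries from B3LYP-D3(BJ)/def2-SVP throughout: electronic energies in the gas phase, with barriers from the reactant at its lowest located minimum. The barrier of this step: 18.3 kcal/mol at B3LYP/def2-SVP; 17.1 kcal/mol at B3LYP-D3(BJ)/def2-SVP; the move, -1.2 kcal/mol. Of its class 52 steps are computed alike: for them that move has a median of -1.8 kcal/mol, and eight of ten lie between -2.0 kcal/mol and -1.2 kcal/mol: this step lies at the upper edge of that span. In eight of ten or more of these steps the class's median, added to the barrier at B3LYP/def2-SVP, gave the barrier at B3LYP-D3(BJ)/def2-SVP to within 0.6 kcal/mol: on a next step of the class computed alike allow for that much. This step's own sum, 16.5 kcal/mol, misses its barrier at B3LYP-D3(BJ)/def2-SVP by 0.6 kcal/mol: within the allowance; without the median added the miss is 1.2 kcal/mol; this step is itself among the 52 steps counted.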